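I read the drawing before anything else: `OC(C1N2[C@@H]([C@@H]([C@@H](C)O)C2=O)SC=1C[N:5]1[C@@H](CCC1)C(N)=O)=O.C[CH2:1][Br:6]>>C[C@@H](O)[C@H]1C(=O)N2C(C(=O)O)=C(C[N@+:5]3([CH2:1]C)CCC[C@H]3C(N)=O)S[C@H]12.[Br-:6]`. N5 is a ring nitrogen with three carbon neighbours: the methylene on the fused core, a ring methylene, and a ring carbon that bears the primary amide group. N5 carries no hydrogen. The acid group and the hydroxyethyl group sit on the fused core, and neither is bonded to a reacting atom. C1 is a methylene carbon with two hydrogens, a methyl group and Br6 on it.

Now I count the changes. N5-C1 forms. C1-Br6 breaks. Every other bond in the two molecules stays as drawn. In the product N5 has four carbon neighbours and a formal positive charge, and Br6 stands alone as bromide with a formal negative charge.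

As drawn, the step is a substitution of halide by a tertiary amine.

I write down what is open. How long are the two bonds at the transition state? How straight is the line through N5, C1 and Br6? What bond orders do the two bonds have there? Which molecule gives up charge? How large is the barrier? I take these one at a time.

The reactant shows C1-Br6 of length 1.97 Å at the start of the path. I turn to the saddle point, which has 2.02 Å for N5-C1 and 2.56 Å for C1-Br6 in the transition structure. The product has N5-C1 measuring 1.51 Å at the path's end.

Next, the three atoms. The optimised structure shows N5-C1-Br6 at 154° in the transition structure.

Now the bonding itself. To be clear on terms, the charges and the Wiberg bond orders come from GFN2-xTB. The saddle point carries a bond order of 0.35 for N5-C1 at the saddle point and a bond order of 0.52 for C1-Br6.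

I ask about the two molecules. In the calculation, the substrate has given up charge at the saddle point, and the bromoethane has taken up charge at the transition state.

One question remains, and it needs an energy.

OrbMol v2 (a neural network potential) provided the coordinates and energies.

For this text, gas-phase electronic energy is meant, counted from the separated molecules, except where stated.

The calculation gives this step a 28.1 kcal/mol barrier. The path was traced from a single initial conformer. The potential was fitted to ωB97M-V with def2-TZVPD.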